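`C[C:4]#[N+:9][CH-:6][C:7](Oc1ccccc1)=[CH2:8]>>C[C:4]1=[N:9][CH:6]=[C:7](Oc2ccccc2)[CH2:8]1`

`CC(C)C[C:7](=[CH2:8])[CH-:6][N+:9]#[C:4]C>>CC(C)C[C:7]1=[CH:6][N:9]=[C:4](C)[CH2:8]1`

Each of the two reactions drawn here, read from left to right, is a 1,5-electrocyclisation of a C-vinyl nitrile ylide.

In both reactions the reacting frame is the same chain of atoms, C4, N9, C6, C7 and C8, and the same methyl group sits on C4. Each reactant, in the phenoxy member and the isobutyl member alike, has an open reacting chain drawn with a carbon-nitrogen triple bond between C4 and N9, a positive formal charge on N9 and a negative one on C6, which links N9 to C7. C7 carries a double bond to the methylene end, C8. The two ends of the chain then join: the new bond C4-C8 forms, and no bond breaks. In the same step C7-C8 drops to a single bond, C6-C7 rises to a double bond, and C4-N9 is drawn as a double bond on the product side. The one group that is changed stands on C7: a phenoxy group, bound through its oxygen, in the phenoxy member, and an isobutyl group, bound through its methylene carbon, in the isobutyl member. C7 lies outside the new bond and directly next to C8, one of its two atoms. Each product is a neutral five-membered ring with one nitrogen, and it carries the group of its member.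

The barriers are told in electronic energy, in the gas phase; two barriers that lie 1.0 kcal/mol or less apart count as too close to call; a barrier means, for both members, the height above the reactant at its lowest located minimum; one set of geometries, from B3LYP-D3(BJ)/def2-SVP, serves both levels.

At B3LYP-D3(BJ)/def2-SVP one finds a barrier of 13.6 kcal/mol for the phenoxy member and of 13.3 kcal/mol for the isobutyl member: the two lie 0.3 kcal/mol apart, too close to call.

At ωB97M-V/def2-TZVP, the phenoxy member has a barrier of 11.4 kcal/mol and the isobutyl member one of 10.2 kcal/mol; the gap is 1.2 kcal/mol, and the lower barrier is the isobutyl member's.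

Going from B3LYP-D3(BJ)/def2-SVP to ωB97M-V/def2-TZVP, the barrier of the phenoxy member moves by -2.2 kcal/mol, that of the isobutyl member by -3.1 kcal/mol: the gap (the isobutyl member's barrier less the phenoxy member's) goes from -0.3 kcal/mol to -1.2 kcal/mol and so moves by 0.9 kcal/mol.

Across 112 counted pairs of 98 reactions in this class, the same change of level moves a barrier by 2.3 kcal/mol in the median and a pair's gap by 0.4 kcal/mol, sizes without sign; eight of ten gaps move by 0.8 kcal/mol or less; 57 of the pairs have a gap that is called at B3LYP-D3(BJ)/def2-SVP: at ωB97M-V/def2-TZVP the order is kept in 44 of these, turned round in none and too close to call in 13; this pair is among those counted.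

For a further pair of this class, the estimate of the gap at ωB97M-V/def2-TZVP is the gap at B3LYP-D3(BJ)/def2-SVP, to within 0.8 kcal/mol in eight cases of ten; a single barrier is another matter: its median move, 2.3 kcal/mol, is at least twice the gap's, 0.4 kcal/mol; what is counted is how the change of level carries through a pair, not the error of either level.

This pair's own move of the gap, 0.9 kcal/mol, lies beyond the 0.8 kcal/mol of eight in ten; too close to call at B3LYP-D3(BJ)/def2-SVP, the pair's order is called at ωB97M-V/def2-TZVP: the isobutyl member has the lower barrier.

How often such an estimate holds was counted on some computed cases of the class; for further cases it may hold less often.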